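I start from the drawing: `Clc1ccccc1[C:2]([O:7][CH2:5][C:4]#[CH:8])=[CH2:3]>>Clc1ccccc1[C:2](=[O:7])[CH2:3][CH:8]=[C:4]=[CH2:5]`. C2 carries a benzene ring with chlorine on the neighbouring ring carbon. C2 also holds O7 and the methylene end C3. O7 is joined to the methylene C5, and C5 sits on the alkyne carbon C4. The alkyne end C8 carries one hydrogen.

Now the right side. C2 is a ketone carbon, C3 is bonded to C8, and C8, C4 and C5 make an allene. So C3-C8 forms and O7-C5 breaks. C2-O7 rises to a double bond, and C3-C2 drops to a single bond. C5-C4 rises to a double bond, and C4-C8 drops to a double bond. I count C3, C2, O7, C5, C4 and C8: a ring of six atoms at the transition state.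

The step drawn here, read from left to right, is a propargyl Claisen-type [3,3]-sigmatropic rearrangement to an allene.

The forecaster reasoned that the forming C3-C8 contact would be less well aligned at the linear alkyne carbons. That should push the barrier up. The forecaster argued that conjugation of the developing carbonyl with the aryl ring would lower the transition state. The forecaster thought that trading a carbon-oxygen single bond and a carbon-carbon double bond for a carbon-oxygen double bond and a carbon-carbon single bond would be favourable. Conjugation of the ketone should add to that gain. Turning the alkyne into an allene should offset part of it. The forecaster concluded that the reaction would be moderately exothermic.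

Now I need an energy. The level is ωB97M-V/def2-TZVP//B3LYP-D3(BJ)/def2-SVP in the gas phase and the energies are given in electronic energy, unless something else is named; a barrier is counted from the reactant at its lowest located minimum. For the climb, the calculation has a barrier of 29.5 kcal/mol in electronic energy above the reactant at its lowest located minimum at ωB97M-V/def2-TZVP//B3LYP-D3(BJ)/def2-SVP in the gas phase. The blind forecast of 30.0 kcal/mol for the barrier in electronic energy above the reactant at its lowest located minimum at ωB97M-V/def2-TZVP//B3LYP-D3(BJ)/def2-SVP in the gas phase came out 0.5 kcal/mol too high, which counts as a hit.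

Where else can I count from? The path has its own minimum at the reactant end. The same saddle point has a barrier of 28.3 kcal/mol in electronic energy above the minimum at the reactant end of the path at ωB97M-V/def2-TZVP//B3LYP-D3(BJ)/def2-SVP in the gas phase.

Next I keep the geometries and change the method. With the saddle point and the minima on both sides kept as optimised at B3LYP-D3(BJ)/def2-SVP, the barrier in electronic energy above the reactant at its lowest located minimum in the gas phase comes to 23.8 kcal/mol at B3LYP-D3(BJ)/def2-SVP, 29.1 kcal/mol at M06-2X/6-311+G(d,p), 29.0 kcal/mol at ωB97X-D/6-311+G(d,p) and 29.5 kcal/mol at ωB97M-V/def2-TZVP. I note one shift. Going from B3LYP-D3(BJ)/def2-SVP to M06-2X/6-311+G(d,p)//B3LYP-D3(BJ)/def2-SVP, in electronic energy in the gas phase, raises the barrier, counted from the reactant at its lowest located minimum, by 5.3 kcal/mol. I note the other one too: going from B3LYP-D3(BJ)/def2-SVP to ωB97X-D/6-311+G(d,p)//B3LYP-D3(BJ)/def2-SVP, in electronic energy in the gas phase, raises the barrier, counted from the reactant at its lowest located minimum, by 5.2 kcal/mol.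

Where does the step lead? The two sides have a reaction energy of -24.7 kcal/mol in electronic energy between the separate, relaxed molecules of the two sides at ωB97M-V/def2-TZVP//B3LYP-D3(BJ)/def2-SVP in the gas phase. The blind forecast of -13.0 kcal/mol for the reaction energy in electronic energy between the separate, relaxed molecules of the two sides at ωB97M-V/def2-TZVP//B3LYP-D3(BJ)/def2-SVP in the gas phase came out 11.7 kcal/mol too high. The path has a reaction energy of -25.9 kcal/mol in electronic energy between the minima at the two ends of the path at ωB97M-V/def2-TZVP//B3LYP-D3(BJ)/def2-SVP in the gas phase. I also note a reaction energy of -28.3 kcal/mol in electronic energy between the minima at the two ends of the path at B3LYP-D3(BJ)/def2-SVP in the gas phase.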